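`COC[c:1]1[n:2][s:6][c:5](=O)[o:4]1`

A methoxymethyl group sits on C1 of the ring in `COC[c:1]1[n:2][s:6][c:5](=O)[o:4]1`, and C5 of that ring carries a carbonyl oxygen outside the ring. The other side of the step holds `COC[C:1]#[N+:2][S-:6]` and `O=[C:5]=[O:4]`.

The step drawn here, read from left to right, is a loss of carbon dioxide from a 1,3,4-oxathiazol-2-one to a nitrile sulfide.

Which atoms make up the ring? Five atoms close it, in the order C1, N2, S6, C5, O4, with O4 bonded back to C1.

What do the two products contain? The open chain runs from C1 through N2 to S6, with a positive formal charge on N2 and a negative one on S6. Carbon dioxide is C5 between O4 and the former carbonyl oxygen.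

Which bonds are gone, and which are new? C1-O4 and S6-C5 break, and the ring opens. No pair of atoms apart in the reactant is bonded in the products. C5-O4 rises to a double bond, and C1-N2 rises to a triple bond.

By reaction energy is meant the difference between the separate, relaxed molecules of the two sides; the geometries come from B3LYP-D3(BJ)/def2-SVP and stay the same at both levels; the comparison is of electronic energies in the gas phase.

For this step the calculation gives a reaction energy of 15.1 kcal/mol at B3LYP-D3(BJ)/def2-SVP and of 12.8 kcal/mol at B3LYP-D3(BJ)/def2-TZVP; that is a shift of -2.3 kcal/mol.

Within the class, over 261 counted steps, the median shift is -2.9 kcal/mol, with eight of ten between -3.2 kcal/mol and -2.2 kcal/mol; this step is among those counted and lies inside that span.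

For a further step of this class, take 2.9 kcal/mol off the value at B3LYP-D3(BJ)/def2-SVP, and the result estimates its reaction energy at B3LYP-D3(BJ)/def2-TZVP, usually to within 0.7 kcal/mol, as far as that span reaches from the median; what the margin covers is the shift's spread among the counted steps, not the error of either level.

Applied to this step, the rule turns 15.1 kcal/mol into 12.2 kcal/mol (less 2.9 kcal/mol), against 12.8 kcal/mol at B3LYP-D3(BJ)/def2-TZVP, 0.6 kcal/mol away, inside the margin.

How often such an estimate holds was counted on some computed cases of the class; for further cases it may hold less often.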